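I begin with the drawing. The reaction is `[CH2:5]=[O+:3][O-:2].CCCC[OH:1]>>CCCC[O:1][CH2:5][O:3][OH:2]`. One partner, `[CH2:5]=[O+:3][O-:2]`, has a methylene end, C5, joined by a double bond to O3. O3 carries the positive formal charge. It is joined by a single bond to O2, which carries the negative formal charge. The other partner, `CCCC[OH:1]`, has a straight chain of four carbons on O1, and O1 also bears H1.

Now the right-hand side. In `CCCC[O:1][CH2:5][O:3][OH:2]` the chain stays on O1. O1 is now joined to C5, C5 to O3, O3 to O2, and O2 to the former H1. The formal charges are gone. I count the changes as drawn. C5-O1 forms. O2-H1 forms. O1-H1 breaks. That makes two bonds that form and one that breaks. C5-O3 drops to a single bond.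

The step drawn here, read from left to right, is a gas-phase addition of the O-H bond of a single water or alcohol molecule across a carbonyl oxide.

I have to settle where the transition state lies and how the bonds change relative to one another. I fix my terms now. Barriers are counted from the complex of the two partners; unless something else is named they are given in electronic energy, in the gas phase, at B3LYP-D3(BJ)/def2-SVP. The bond orders are of Wiberg's kind, in the IAO basis.

The atoms I watch are C5 and O1, then H1 with O1 and O2. At 25% of the stretch of the path in which the bonds change the electronic energy at B3LYP-D3(BJ)/def2-SVP in the gas phase is 3.0 kcal/mol above the complex of the two partners, with C5-O1 at 2.07 Å (bond order 0.30), O2-H1 at 1.59 Å (0.20), O1-H1 at 1.03 Å (0.67).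

Where does the transition state lie? The transition state comes at 27% of the stretch of the path in which the bonds change. How high does it stand? The calculation gives a 3.0 kcal/mol barrier in electronic energy above the complex of the two partners at B3LYP-D3(BJ)/def2-SVP in the gas phase. Beside it stands a 2.3 kcal/mol barrier in electronic energy above the complex of the two partners at ωB97M-V/def2-TZVP//B3LYP-D3(BJ)/def2-SVP in the gas phase. How much of the bond change has happened at that point? The three forming and breaking bonds have made 19% of their change in bond order at the transition state, on average: by that measure (under 40% early, over 60% late) it is early; where it lies on the way, in per cent of the stretch, is another measure.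

Do O2-H1 and O1-H1 change one after the other, or as a pair? Along the path O2-H1 and O1-H1 change together. Which of those two has come further at the transition state? O2-H1 and O1-H1 are about equally far along at the transition state. And where does C5-O1 reach the middle of its change? C5-O1 reaches half of its change at 43% of the stretch of the path in which the bonds change.

Now I go on along the path and look again at C5-O1, O2-H1 and O1-H1. At 98% of the stretch of the path in which the bonds change the electronic energy at B3LYP-D3(BJ)/def2-SVP in the gas phase is 36.8 kcal/mol below the complex of the two partners, with C5-O1 at 1.41 Å (bond order 0.96), O2-H1 at 0.98 Å (0.80), O1-H1 at 1.85 Å (0.07).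

The point at 98% of that stretch is not the path's end: its energy stands 4.3 kcal/mol above the minimum at the product end of the path. The step carries a -41.1 kcal/mol reaction energy in electronic energy between the minima at the two ends of the path at B3LYP-D3(BJ)/def2-SVP in the gas phase.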